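Does this azide close onto the alkene at both ends in one movement, or does one new bond get there on its own? Here is the step as drawn: `Clc1ccc([N:4]=[N+:6]=[N-:7])cc1.C/[CH:9]=[CH:1]\[N+](=O)[O-]>>C[C@@H:9]1[N:4](c2ccc(Cl)cc2)[N:6]=[N:7][C@@H:1]1[N+](=O)[O-]`. The step drawn here, read from left to right, is a 1,3-dipolar cycloaddition of an azide to an alkene. Partner A is `[N-:7]=[N+:6]=[N:4]c1ccc(Cl)cc1`, which bears N4, N6 and N7, and partner B is `C/[CH:9]=[CH:1]\[N+](=O)[O-]`, which bears C1 and C9.

Start with the drawing. N4 carries the chlorophenyl ring, and N7 is the open end of the azide chain. On the alkene, C1 bears the nitro group and C9 bears the methyl group. Two bonds form: N4-C9 and N7-C1. C9-C1 drops to a single bond, and so does N4-N6. The product is a five-membered ring. With a different group on each alkene carbon and a substituted nitrogen at only one end of the azide, the two ends of each partner are plainly unlike. Does that show up in the new bonds?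

Take the distances across the gap. The optimised structure of the transition state has N4-C9 at 2.10 Å and N7-C1 at 2.13 Å at the transition state. The finished ring has N4-C9 measuring 1.47 Å at the product end of the path and N7-C1 measuring 1.46 Å.

Which bond has come further, and how far? Bond orders are Wiberg bond orders in the IAO basis and charges are IAO charges, at B3LYP-D3(BJ)/def2-SVP. The calculation has N4-C9 with a bond order of 0.36 at the transition state and N7-C1 with a bond order of 0.36. N4-C9 has made 38% of its change in bond order, and N7-C1 has made 35% of its change in bond order. N4-C9 and N7-C1 are about equally far along at the transition state. Along the path N4-C9 and N7-C1 change together, and along the path the bonds change in one stage. On average the two forming bonds stand at 37% of their change in bond order at the transition state, and the transition state is early.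

Has either partner handed electrons to the other by that point? The two carry a net charge of 0.01 e on partner A at the transition state and a net charge of -0.01 e on partner B at the transition state. On the orbital side, the gap from the HOMO of partner B to the LUMO of partner A at B3LYP-D3(BJ)/def2-SVP, 6.6 eV, is larger than the gap from the HOMO of partner A to the LUMO of partner B at B3LYP-D3(BJ)/def2-SVP, 3.9 eV.

Now for the price of all this. Energies are given in free energy (low modes after Grimme, 1 M) at B3LYP-D3(BJ)/def2-TZVP//B3LYP-D3(BJ)/def2-SVP in the gas phase and a barrier is counted from the separated molecules, unless something else is named. The climb comes out as a barrier that comes to 29.1 kcal/mol in free energy (low modes after Grimme, 1 M) above the separated molecules at B3LYP-D3(BJ)/def2-TZVP//B3LYP-D3(BJ)/def2-SVP in the gas phase.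

What does it cost, in electronic energy, to bend each partner into shape? Here the electronic distortion energy of partner B at B3LYP-D3(BJ)/def2-SVP in the gas phase, 9.0 kcal/mol, is smaller than that of partner A, 21.8 kcal/mol. The 21.8 kcal/mol of electronic energy to distort partner A, the 9.0 kcal/mol of electronic energy to distort partner B and the electronic interaction energy of -18.6 kcal/mol between them add up to the barrier of 12.2 kcal/mol in electronic energy above the separated molecules at B3LYP-D3(BJ)/def2-SVP in the gas phase.

Where does the step end? The closed ring comes with a -1.6 kcal/mol reaction energy in free energy (low modes after Grimme, 1 M) between the separate, relaxed molecules of the two sides at B3LYP-D3(BJ)/def2-TZVP//B3LYP-D3(BJ)/def2-SVP in the gas phase. For steps of this kind the more reliable ωB97M-V/def2-TZVP puts the reaction energy about 10 kcal/mol lower than B3LYP-D3(BJ)/def2-TZVP does, which would make it about -12 kcal/mol in free energy for this step.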